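`F/[CH:5]=[CH:7]/[CH:2]=[CH2:9].N#CCOC(=O)[CH:3]=[CH2:1]`

How much does the barrier of this ring closure change when the group on C5 of the diene is exchanged, and what changes along with it?

Let us begin with the bonds that have to be made and broken, and take the fluoro member as our model: `F/[CH:5]=[CH:7]/[CH:2]=[CH2:9].N#CCOC(=O)[CH:3]=[CH2:1]>>N#CCOC(=O)[C@@H:3]1[C@H:5](F)[CH:7]=[CH:2][CH2:9][CH2:1]1`. Two bonds form, C9-C1 and C5-C3, and each joins one end of the diene to one carbon of the double bond in the ester. No bond is lost altogether. C9-C2, C7-C5 and C1-C3 each drop to a single bond, and C2-C7 rises to a double bond. In all five members the reacting atoms form a ring of six atoms at the transition state; going round it, you meet C9, C2, C7, C5, C3 and C1. In the drawn product the one double bond of the ring is C2-C7, and C5 and C3 are neighbouring ring atoms, C5 with the varied group and C3 with the ester group.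

Now look at what stays and what varies. The ester `[CH2:1]=[CH:3]C(=O)OCC#N` is the same molecule in every member. Its C1 is a methylene end, and its C3 carries the ester group, whose single-bonded oxygen leads through a methylene to the cyano group.

The members part on the diene. Its C9 end is a methylene in all of them, and the varied group sits on the other end, on C5. That atom has to form a new bond, so the group stands directly on one of the two bond-forming carbons, while C9 lies three bonds away along the chain through C7 and C2.

Next, sort the members by the atom bonded to C5. `[CH2:9]=[CH:2]/[CH:7]=[CH:5]/F` and `[CH2:9]=[CH:2]/[CH:7]=[CH:5]/Br` carry a single halogen atom there, fluorine and bromine. `[CH2:9]=[CH:2]/[CH:7]=[CH:5]/[N+](=O)[O-]` has a nitrogen on C5, bonded to two oxygens, with a formal positive charge on the nitrogen and a formal negative charge on one oxygen. `C=C/C=C/C` has a carbon there, that of the methyl group. `C=C/C=C/Cl` joins the first two, with chlorine as its halogen atom.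

That leaves some open questions. How high is each barrier? Do the three halogen members stay close to one another? Which of the two new bonds has come further at the transition state?

For the energies, the level is ωB97M-V/def2-TZVP//B3LYP-D3(BJ)/def2-SVP in the gas phase and the energies are given in electronic energy, unless something else is named; a barrier is counted from the separated molecules.

Take the fluoro and bromo members side by side: the barrier in electronic energy above the separated molecules at ωB97M-V/def2-TZVP//B3LYP-D3(BJ)/def2-SVP in the gas phase for the fluoro member, 14.2 kcal/mol, and that for the bromo member, 14.4 kcal/mol, are about the same. Now set the methyl diene beside the chloro diene: the barrier in electronic energy above the separated molecules at ωB97M-V/def2-TZVP//B3LYP-D3(BJ)/def2-SVP in the gas phase for the chloro member, 14.4 kcal/mol, is higher than that for the methyl member, 13.1 kcal/mol. The remaining diene, with nitrogen on C5, comes in with a barrier of 13.7 kcal/mol in electronic energy above the separated molecules at ωB97M-V/def2-TZVP//B3LYP-D3(BJ)/def2-SVP in the gas phase for the nitro member. The five values span a range of 1.3 kcal/mol between the lowest and the highest value of the barrier in electronic energy above the separated molecules at ωB97M-V/def2-TZVP//B3LYP-D3(BJ)/def2-SVP in the gas phase in the series.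

What else differs from member to member? Take one quantity at a time, beginning with the new bond at the atom that carries the group. How long is C5-C3 at the saddle point? In rising order of the length of C5-C3 at the transition state: the nitro member, 2.46 Å; the fluoro member, 2.52 Å, and the bromo member, 2.53 Å, and the chloro member, 2.53 Å, about the same; the methyl member, 2.58 Å.

The other new bond has its own set of distances: a C9-C1 distance of 2.06 Å at the transition state of the fluoro member, a C9-C1 distance of 2.04 Å at the transition state of the bromo member and a C9-C1 distance of 2.08 Å at the transition state of the nitro member. The remaining two dienes give a C9-C1 distance of 2.02 Å at the transition state of the methyl member and a C9-C1 distance of 2.04 Å at the transition state of the chloro member.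

A distance is one measure of how far a bond has come, and the bond order is another. Here the bond orders are of Wiberg's kind, in the IAO basis, at B3LYP-D3(BJ)/def2-SVP. A percentage counts the share of the change from reactant to product that a bond has made.

Which new bond has come further, then? C9-C1 has made 45% of its change in bond order at the transition state of the fluoro member, and C5-C3 has made 22% of its change in bond order. Turning to the bromine on C5, at the transition state of the bromo member, C9-C1 is further along than C5-C3. The nitro diene has its own pair of values: C9-C1 has made 44% of its change in bond order at the transition state of the nitro member, and C5-C3 has made 25% of its change in bond order. The methyl diene gives a further pair: C9-C1 has made 48% of its change in bond order at the transition state of the methyl member, and C5-C3 has made 22% of its change in bond order. For the chlorine on C5, C9-C1 is further along than C5-C3 at the transition state of the chloro member.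

Where does the saddle point lie on the way from the reactants to the ring? The transition state is early in all five members.

One quantity remains, the energy of the whole step, from the separate molecules to the closed ring. Starting from `[CH2:9]=[CH:2]/[CH:7]=[CH:5]/F`, the calculation arrives at a reaction energy for the fluoro member of -47.6 kcal/mol in electronic energy between the separate, relaxed molecules of the two sides at ωB97M-V/def2-TZVP//B3LYP-D3(BJ)/def2-SVP in the gas phase. With bromine on C5 comes a reaction energy for the bromo member of -49.0 kcal/mol in electronic energy between the separate, relaxed molecules of the two sides at ωB97M-V/def2-TZVP//B3LYP-D3(BJ)/def2-SVP in the gas phase. The diene with nitrogen on C5 gives a reaction energy for the nitro member of -47.6 kcal/mol in electronic energy between the separate, relaxed molecules of the two sides at ωB97M-V/def2-TZVP//B3LYP-D3(BJ)/def2-SVP in the gas phase. The methyl group on C5 goes with a reaction energy for the methyl member of -45.2 kcal/mol in electronic energy between the separate, relaxed molecules of the two sides at ωB97M-V/def2-TZVP//B3LYP-D3(BJ)/def2-SVP in the gas phase. Chlorine on C5 goes with a reaction energy for the chloro member of -48.2 kcal/mol in electronic energy between the separate, relaxed molecules of the two sides at ωB97M-V/def2-TZVP//B3LYP-D3(BJ)/def2-SVP in the gas phase.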